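Exam question: follow the step `Fc1cccc([N:3]=[N+:6]=[N-:5])c1.C/[CH:4]=[CH:2]\[N+](=O)[O-]>>C[C@@H:4]1[N:5]=[N:6][N:3](c2cccc(F)c2)[C@@H:2]1[N+](=O)[O-]` along its path and state where its transition state lies.

The ring of atoms in which the bonds change has five members: N3, N6 and N5 of the azide, then C4 and C2 of the alkene. In the azide `[N-:5]=[N+:6]=[N:3]c1cccc(F)c1` the three nitrogens form a chain, with N3 on the fluorine-bearing benzene ring, N6 in the middle with a formal positive charge and N5 at the open end with a formal negative charge. In the alkene `C/[CH:4]=[CH:2]\[N+](=O)[O-]` C2 carries the nitro group and C4 the methyl group. C2 and C4 are joined by the double bond of the alkene, and that double bond is what the azide adds across. Each new bond joins an end of the nitrogen chain to a carbon of the alkene: N3-C2 forms at the carbon with the nitro group, and N5-C4 forms at the carbon with the methyl group. The two new bonds close the ring, which then holds N3, N6, N5, C4 and C2 in that order. As drawn, N3-N6 drops to a single bond and C2-C4 drops to a single bond. In the product `C[C@@H:4]1[N:5]=[N:6][N:3](c2cccc(F)c2)[C@@H:2]1[N+](=O)[O-]` the benzene ring stays on N3, the nitro group on C2 and the methyl group on C4.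

The step drawn here, read from left to right, is a 1,3-dipolar cycloaddition of an azide to an alkene.

Bond orders are Wiberg bond orders in the IAO basis. Throughout, the setting, unless another is named: electronic energy, B3LYP-D3(BJ)/def2-SVP, the gas phase, with a barrier measured from the complex of the two partners.

The atoms to watch are N3 and C2, and N5 and C4. 25% into the stretch of the path in which the bonds change, the electronic energy at B3LYP-D3(BJ)/def2-SVP in the gas phase stands at 16.5 kcal/mol above the complex of the two partners; N3-C2 is 2.34 Å long (bond order 0.14), N5-C4 is 2.22 Å long (0.21).

Where does the transition state lie? The transition state comes at 44% of the stretch of the path in which the bonds change.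

How high does it stand? The calculation gives a 20.0 kcal/mol barrier in electronic energy above the complex of the two partners at B3LYP-D3(BJ)/def2-SVP in the gas phase. Beside it stands a 23.9 kcal/mol barrier in electronic energy above the complex of the two partners at ωB97M-V/def2-TZVP//B3LYP-D3(BJ)/def2-SVP in the gas phase.

How far have the two forming bonds come at the transition state? At the transition state the two forming bonds stand, on average, at 38% of their change in bond order; under 40% counts as early and over 60% as late, so it is early; the per cent of the stretch measures something else, the place on the way. The path runs in one stage.

The path then goes on beyond the transition state. The bonds to look at are again N3-C2 and N5-C4. 97% into the stretch of the path in which the bonds change, the electronic energy at B3LYP-D3(BJ)/def2-SVP in the gas phase stands at 8.2 kcal/mol below the complex of the two partners; N3-C2 is 1.55 Å long (bond order 0.91), N5-C4 is 1.50 Å long (0.96).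

The point at 97% of that stretch is not the path's end: its energy stands 14.1 kcal/mol above the minimum at the product end of the path. The whole step comes to a -22.3 kcal/mol reaction energy in electronic energy between the minima at the two ends of the path at B3LYP-D3(BJ)/def2-SVP in the gas phase.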